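`CC/[C:4]([CH2:3]C)=[O+:9]/[O-:7]>>CC/[C:4](=[CH:3]/C)[O:9][OH:7]`

`N#CC/[C:4]([CH2:3]C#N)=[O+:9]/[O-:7]>>N#CC/[C:4](=[CH:3]/C#N)[O:9][OH:7]`

The two reactions drawn here belong to one class: read from left to right, each is a 1,4-shift of a hydrogen from the syn alkyl group of a carbonyl oxide to its end oxygen.

The group on C3 differs between the two structures: the methyl member carries a methyl group there, the cyano member a cyano group. This group sits directly on C3, an atom that loses a bond in the reaction. The two arms on C4 are alike as drawn, and the other arm ends in the same group. In both reactants C4 is double-bonded to O9, which bears a positive formal charge, and O9 is joined to O7, which bears a negative one. In both reactions H3-C3 breaks and H3-O7 forms. C3-C4 rises to a double bond, and C4-O9 drops to a single bond. Each product is an alkene with C3 and C4 as its double-bonded carbons; C4 bears O9, O9 bears O7, and O7 is capped by H3.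

Both members' barriers are counted from the reactant at its lowest located minimum; each structure is the one optimised in the gas phase, and the solvent model is laid on it by a single point; two barriers that lie 1.0 kcal/mol or less apart count as too close to call; all barriers here are electronic energies from one level, B3LYP-D3(BJ)/def2-SVP. In the gas phase the calculation gives 18.8 kcal/mol for the methyl member and 16.6 kcal/mol for the cyano member: the cyano member has the lower one, by 2.2 kcal/mol. In a conductor-like polarizable continuum model of acetonitrile one finds a barrier of 22.6 kcal/mol for the methyl member and of 16.9 kcal/mol for the cyano member; the gap is 5.7 kcal/mol, and the lower barrier is the cyano member's. Between the gas phase and the conductor-like model of acetonitrile the two barriers move by +3.8 kcal/mol (the methyl member) and +0.3 kcal/mol (the cyano member); the gap between the two, counted as the cyano member's barrier less the methyl member's, changes from -2.2 kcal/mol to -5.7 kcal/mol, by 3.5 kcal/mol. Among 82 counted pairs that 38 reactions of the class form, the sizes of the moves have these medians: 2.2 kcal/mol for a barrier, 0.9 kcal/mol for a gap; for eight of ten gaps the move is 1.9 kcal/mol or less; among the 54 pairs with a called gap in the gas phase the order is the same in the conductor-like model of acetonitrile for 46, the other way round for 1 and too close to call for 7; the count holds this pair too. If a further pair of this class is in question, the gap in the gas phase carries over to the conductor-like model of acetonitrile as it is, within 1.9 kcal/mol in eight cases of ten; a barrier by itself moves by 2.2 kcal/mol in the median, at least twice as far as a gap (0.9 kcal/mol); none of these numbers says how accurate the continuum model is. The gap of this pair moves by 3.5 kcal/mol, which lies beyond the 1.9 kcal/mol of eight in ten; the cyano member has the lower barrier in the gas phase and in the conductor-like model of acetonitrile alike: the order holds.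

How often such an estimate holds was counted on some computed cases of the class; for further cases it may hold less often.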